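In `CC(=O)c1ccc(-c2cn[c:1]([N:8]=[N+:2]=[N-:6])[n:9]c2)cc1>>CC(=O)c1ccc(-c2cn[c:1]3[n:8][n:2][n:6][n:9]3c2)cc1`, the one bond that has to be made is N9-N6, and no bond of the drawn skeleton has to be broken. The reactant is built on a pyrimidine, a six-membered ring with two nitrogens, and these two nitrogens flank C1. C1 bears the azide chain: N8 is attached to the ring, N2 carries a formal plus charge and N6 carries a formal minus charge. On the carbon across the ring from C1 stands a benzene ring, which has an acetyl group at its para position. These two groups take part in none of the bond changes, and no hydrogen moves anywhere in the step. The two ring nitrogens beside C1 are equivalent as drawn, and the one that reacts carries the label N9. In the reactant N9 has two bonded neighbours, both in the pyrimidine; in the product it has three, and it stands at the fusion of two rings. The new bond N9-N6 closes a ring of N9, C1, N8, N2 and N6. The product therefore carries a five-membered ring of four nitrogens and one carbon, fused to the pyrimidine. The formal plus and minus charges of the azide are gone from the drawn product. C1-N8, drawn as a single bond in the azide, gains double-bond character. How high, then, is the saddle point between the open azide and the fused ring?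

Energies are electronic, at B3LYP-D3(BJ)/def2-SVP; the barrier is counted from the minimum at the reactant end of the path; each number in a solvent rests on single points at the gas-phase geometries and is set against the gas phase; 0.5 kcal/mol or less counts as about the same. For the closure of N9-N6, the calculation gives a barrier of 25.0 kcal/mol in the gas phase. Acetonitrile lowers the barrier by 2.1 kcal/mol in the conductor-like model and lowers it by 3.1 kcal/mol in SMD. Toluene lowers the barrier by 1.0 kcal/mol in the conductor-like model and lowers it by 1.7 kcal/mol in SMD. In the conductor-like model the barrier comes out 1.1 kcal/mol lower in acetonitrile than in toluene. The charges are IAO charges. The labelled atoms are C1, the ring carbon that bears the azide, N9, the ring nitrogen beside it, and N8, N2 and N6, the azide chain counted outward from C1; at these atoms N9-N6 forms, C1-N8 gains double-bond character and the computed order of N2-N6 goes down. At the transition state the labelled atoms bear 0.38 e less charge, signs aside, than at the reactant end of the path. Take 100 steps computed alike whose labelled atoms bear over 0.10 e less charge, signs aside, at the transition state: acetonitrile in the conductor-like model lowers the barrier in 31 of them, leaves it about the same in 36 and raises it in 33; this step is among the 31 with the lower barrier; in SMD acetonitrile lowers this step's barrier.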